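A trifluoromethyl group and an ester group stand at the two ends of this chain: `CO[C:8](=[O:4])[CH-:6][N+:9]#[C:2]C(F)(F)F>>CO[c:8]1[o:4][c:2](C(F)(F)F)[n:9][cH:6]1`. As drawn, from left to right, this step is a ring closure of a C-acyl nitrile ylide to an oxazole. C2 carries the trifluoromethyl group and is joined to N9 by a triple bond, with the plus charge on N9. N9 is joined by a single bond to C6, which holds one hydrogen and the minus charge. Beside C6 stands the ester group: C8 is double-bonded to O4 and carries a methoxy group. Five atoms run in an open chain from O4 through C8, C6 and N9 to C2. The bond drawn as new is C2-O4, which joins the two ends of that chain and closes a five-membered ring. The carbon-oxygen double bond C8-O4 drops to a single bond, C6-C8 rises to a double bond, and the triple bond C2-N9 becomes a double bond. In the product, `CO[c:8]1[cH:6][n:9][c:2](C(F)(F)F)[o:4]1`, no formal charge remains, and O4 is bonded to both C2 and C8. Both barriers are electronic energies in the gas phase, counted from the reactant at its lowest located minimum, on geometries from B3LYP-D3(BJ)/def2-SVP. At M06-2X/def2-TZVP this step's barrier is 10.6 kcal/mol, at ωB97M-V/def2-TZVP 7.4 kcal/mol: a move by -3.2 kcal/mol. That move has a median of -1.9 kcal/mol in its class (53 steps computed alike) and runs from -3.2 kcal/mol to -1.3 kcal/mol in eight of ten: this step lies at the lower edge of that span. Take what M06-2X/def2-TZVP gives for the barrier of a next step computed alike, add the class's median, and the result estimates the ωB97M-V/def2-TZVP barrier within an allowance of 1.3 kcal/mol: it held in eight of ten or more of these steps. Left as it stands, this step's 10.6 kcal/mol at M06-2X/def2-TZVP lies 3.2 kcal/mol from its barrier at ωB97M-V/def2-TZVP; the median puts the sum at 8.7 kcal/mol, a distance of 1.3 kcal/mol: within the allowance. This step belongs to the 53 steps counted.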